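`CCC[N:7]([C:3](C)=[O:2])[Si:5](C)(C)C`

Si5-O2 to make and Si5-N7 to break, all in this one drawing: `CCC[N:7]([C:3](C)=[O:2])[Si:5](C)(C)C>>CCC/[N:7]=[C:3](\C)[O:2][Si:5](C)(C)C`. The step drawn here, read from left to right, is a 1,3-shift of a silyl group from nitrogen to oxygen.

Notes to self, reactant first. It is a tertiary amide, and all three positions on nitrogen are taken: N7 carries a straight propyl chain, the carbonyl carbon C3 and the silicon Si5. There is no hydrogen on N7. C3 carries a methyl group, a double bond to O2 and a single bond to N7, which makes the acetyl group complete. O2 is a terminal carbonyl oxygen, bonded to C3 alone. Si5 carries three methyl groups, and N7 is its fourth neighbour, so this is a trimethylsilyl group sitting on nitrogen.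

The reacting atoms form a short chain: Si5 on N7, N7 on C3, C3 on O2. C3 stands between N7 and O2, and those two have no bond to each other. The silyl group starts at the nitrogen end of this unit and finishes at the oxygen end.

Now the changes. Si5-O2 forms and Si5-N7 breaks. In the same step N7-C3 rises to a double bond and C3-O2 drops to a single bond. The three methyl groups on Si5, the methyl group on C3 and the propyl chain on N7 keep all their bonds. There is one molecule on each side, and the two are isomers.

The product is a silyl imidate. New in it are the silicon-oxygen link, with O2 now bearing C3 and Si5, and the carbon-nitrogen double bond, with N7 now bearing the propyl chain and C3 alone.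

Counted from the reactant at its lowest located minimum; in this class one molecule passes through the saddle point; all at B3LYP-D3(BJ)/def2-SVP in the gas phase, the geometries and harmonic frequencies too. Zero-point energy is what a molecule's vibrations keep at absolute zero; a barrier takes in its change from starting point to saddle point. In electronic energy 18.0 kcal/mol, with zero-point energy 17.2 kcal/mol: this reaction's correction comes to -0.8 kcal/mol. In the 104 reactions counted for this class the median correction is -0.5 kcal/mol, four in five from -0.8 kcal/mol to -0.3 kcal/mol. Among these reactions a correction of -0.5 kcal/mol brought the electronic barrier to the one with zero-point energy, within a margin of 0.3 kcal/mol, in at least four cases in five. What the median correction gives here, 17.5 kcal/mol, misses the computed 17.2 kcal/mol by 0.3 kcal/mol: inside the margin.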